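`Cc1c([CH2:2][N:7]([c:6]2c(cc(NC(=O)C)c[cH:4]2)SCc2c(C)cc(cc2)C)[C:1]([CH3:5])=[O:3])ccc(c1)C`

The part that moves is C1-N7, the bond joining the carbonyl carbon of an acetyl group to a fully substituted amide nitrogen. Here is the whole molecule: `Cc1c([CH2:2][N:7]([c:6]2c(cc(NC(=O)C)c[cH:4]2)SCc2c(C)cc(cc2)C)[C:1]([CH3:5])=[O:3])ccc(c1)C`. The motion is a rotation around the carbon-nitrogen bond in an N-aryl amide. On the carbonyl end, C1 carries O3 and the methyl carbon C5. On the nitrogen end, N7 carries the methylene carbon C2 and the aromatic ring carbon C6. From C2 the chain runs to a benzene ring with a pair of methyl groups. The ring holding C6 has C4 on one flank and, on the other, a ring carbon bearing a sulfur atom, which leads through a methylene to a second dimethylbenzene ring. An acetylamino group sits opposite C6 on that ring. The neural network potential OrbMol v2 provided both geometries and energies. Before reading any geometry, I want to pose some questions. Which nitrogen substituent keeps company with O3 at each end of the turn? Where do those substituents sit at the top? How much does C1-N7 stretch there, and does N7 stay flat or pucker? Do the carbonyl and the methyl on C1 respond? How does the ring on N7 stand relative to the amide plane? What does the whole trip cost, and does it end uphill?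

Start with the two ends. The side of O3 is held by C2 in the starting form and by C6 in the final form. The torsion angle O3-C1-N7-C2 moves from about -10° through 65° at the top of the barrier to about 160°. The dihedral angle O3-C1-N7-C6 goes from about -175° in the starting form to -62° at the top of the barrier and to about 5° in the final form. At the top of the barrier C2 and C6 straddle the carbonyl plane and lean toward O3. Now the bonds around the axis. C1-N7 is 1.37 Å in the starting form, 1.45 Å at the top of the barrier and 1.38 Å in the final form. The angle sum at N7 is 359° in the starting form, about 335° at the top of the barrier and 355° in the final form. At the top of the barrier C1-O3 is 1.20 Å; it is 1.22 Å in the starting form and 1.22 Å in the final form. C1-C5 passes from 1.51 Å in the starting form to 1.49 Å at the top of the barrier and to 1.51 Å in the final form. The potential stands in for ωB97M-V/def2-TZVPD. Next comes the aromatic ring on N7. In the starting form the departure from flat about C6-N7 is about 80°, at the top of the barrier about 75°, in the final form about 85°. Last, the energies. The zero is the starting minimum, in gas-phase electronic energy. The turn costs a 17.8 kcal/mol barrier. The barrier is that of one starting conformer. Counted from the start, the final form is 5.5 kcal/mol higher. That leaves a return barrier of 12.3 kcal/mol. Just one of the two ways over the top was calculated.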